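`C[C:4](C)=[N+:7](c1cccc(Cl)c1)[BH3-:5]>>C[CH:4](C)[N:7](c1cccc(Cl)c1)[BH2:5]`

`C[C:4](C)=[N+:7](Cc1ccccc1)[BH3-:5]>>C[CH:4](C)[N:7](Cc1ccccc1)[BH2:5]`

The two reactions drawn here belong to one class: read from left to right, each is a hydride shift from boron to carbon in the Lewis adduct of a borane and an imine.

Same in both: the reacting core. N7 is the imine nitrogen, C4 is the imine carbon with its two methyl groups, and B5 is a boron with three hydrogens, bonded to N7; one of those hydrogens is named H5. As drawn, N7 carries the formal plus charge and B5 the formal minus charge in each adduct. H5-C4 forms and B5-H5 breaks, the same two changes in the 3-chlorophenyl member and the benzyl member. C4-N7 drops to a single bond. One group differs, and it is the third substituent on N7. In the 3-chlorophenyl member, a benzene ring is bonded straight to N7 through a ring carbon, with chlorine meta to that carbon. In the benzyl member, a methylene links N7 to an unsubstituted phenyl ring. Either way the group stands on N7, one bond from C4 and one bond from B5, and it holds none of the atoms of the bonds that form or break. The products are neutral aminoboranes: C4 is now an isopropyl carbon holding the former H5, and N7 bears that isopropyl group, the member's own group and a boron with two hydrogens.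

The numbers compared are barriers at B3LYP-D3(BJ)/def2-SVP in the gas phase; either member's barrier starts from the reactant at its lowest located minimum; a gap is called only where it is larger than 1.0 kcal/mol; no structure is optimised anew for the other kind of energy: geometries and harmonic frequencies are those of B3LYP-D3(BJ)/def2-SVP; a zero-point-corrected energy holds the electronic energy and the zero-point energy of the harmonic vibrations.

The 3-chlorophenyl member comes to a barrier of 25.2 kcal/mol in electronic energy, the benzyl member to one of 27.2 kcal/mol; between the two lies a gap of 2.0 kcal/mol, the 3-chlorophenyl member being the lower.

In the zero-point-corrected energy the calculation gives 24.4 kcal/mol for the 3-chlorophenyl member and 26.1 kcal/mol for the benzyl member; the gap is 1.7 kcal/mol, and the lower barrier is the 3-chlorophenyl member's.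

The change from electronic energy to the zero-point-corrected energy moves the 3-chlorophenyl member's barrier by -0.8 kcal/mol and the benzyl member's by -1.1 kcal/mol; the gap, the benzyl member's barrier less the 3-chlorophenyl member's, goes from +2.0 kcal/mol to +1.7 kcal/mol: a move of 0.3 kcal/mol.

Across 130 counted pairs of 95 reactions in this class, the sizes of the moves have these medians: 1.4 kcal/mol for a barrier, 0.2 kcal/mol for a gap; for eight of ten gaps the move is 0.4 kcal/mol or less; the order that is called in electronic energy, in 83 pairs, stands in the zero-point-corrected energy in 80, is turned round in none and is too close to call in 3; this pair is one of those counted.

With a further pair of the class in view, the gap in the zero-point-corrected energy is estimated as the gap in electronic energy, plus or minus 0.4 kcal/mol in eight cases of ten; a single barrier is another matter: its median move, 1.4 kcal/mol, is at least twice the gap's, 0.2 kcal/mol; how true the harmonic treatment is lies outside these numbers.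

This pair's gap moves by 0.3 kcal/mol, within the allowance of 0.4 kcal/mol; and the order stands: the lower barrier is the 3-chlorophenyl member's in electronic energy and in the zero-point-corrected energy.

How often such an estimate holds was counted on some computed cases of the class; for further cases it may hold less often.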